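`CCOC(=O)[C@@H]1[C@@H](C)[C@@H:2]2[C:1](=O)[O:3][C@H:4]1[CH:6]=[CH:5]2`

An ethyl ester sits on the ring carbon next to C4, and a methyl group on the ring carbon next to C2, in this reaction: `CCOC(=O)[C@@H]1[C@@H](C)[C@@H:2]2[C:1](=O)[O:3][C@H:4]1[CH:6]=[CH:5]2>>O=[C:1]=[O:3].CCOC(=O)[C@@H]1[C@@H](C)[CH:2]=[CH:5][CH:6]=[CH:4]1`. The step drawn here, read from left to right, is a retro-Diels-Alder loss of carbon dioxide from the bicyclic adduct of a 2-pyrone and an alkene.

The reactant, `CCOC(=O)[C@@H]1[C@@H](C)[C@H:2]2[CH:5]=[CH:6][C@@H:4]1[O:3][C:1]2=O`, is a bridged lactone with C2 and C4 as its two bridgeheads and three bridges spanning them. One bridge is the lactone link, made of C1 and O3, with C1 also carrying the carbonyl oxygen. Another is the alkene, C5 and C6. The remaining bridge is the pair of carbons that hold the ester and the methyl group. Both bridgeheads are drawn as stereocentres.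

The product side has two molecules. One is carbon dioxide, `O=[C:1]=[O:3]`, built from C1, O3 and the carbonyl oxygen. The other is the six-membered carbon ring `CCOC(=O)[C@H]1[CH:4]=[CH:6][CH:5]=[CH:2][C@@H]1C`, a conjugated diene running through C2, C5, C6 and C4, and in it neither C2 nor C4 is a stereocentre.

Two bonds break. C2-C1 is the carbon-carbon bond between a bridgehead and the carbonyl carbon, and C4-O3 is the carbon-oxygen bond between the other bridgehead and the lactone's ring oxygen. On the carbon dioxide side, O3-C1 rises to a double bond. In the ring, C2-C5 and C6-C4 each rise to a double bond, and C5-C6 drops to a single bond.

Everything here is at B3LYP-D3(BJ)/def2-SVP in the gas phase, the geometries and harmonic frequencies too; in this class one molecule becomes two; a reaction energy here is the product side's energy less the reactant side's, taken between the separate, relaxed molecules of the two sides. This step has an electronic reaction energy of -2.3 kcal/mol; with zero-point energy it stands at -6.0 kcal/mol: a correction of -3.7 kcal/mol. The correction is a change in zero-point energy, the energy that every vibration keeps even at absolute zero: two molecules made from one have fewer vibrations together than the one had. Whatever the class, over 8,144 computed steps in which one molecule becomes two, the largest with 24 non-hydrogen atoms, the median of the corrections is -3.8 kcal/mol and four in five fall between -5.0 kcal/mol and -2.4 kcal/mol; so a step of no known class is estimated by its electronic reaction energy less 3.8 kcal/mol, with 1.4 kcal/mol as the margin. Counting this class alone, 384 steps give a median correction of -3.6 kcal/mol, four in five between -3.8 kcal/mol and -3.1 kcal/mol; this step lies inside that range. With the class known, take 3.6 kcal/mol off a further step's electronic reaction energy to get the one with zero-point energy, with a margin of 0.5 kcal/mol, as far as that range reaches from the median; what the margin covers is the correction's spread, not the error of a reaction energy. On this step the coarser rule gives -6.1 kcal/mol against -6.0 kcal/mol computed: 0.1 kcal/mol apart, inside the coarser rule's margin of 1.4 kcal/mol. The class's rule, worked likewise: -2.3 kcal/mol less 3.6 kcal/mol gives -5.9 kcal/mol, 0.1 kcal/mol from the computed -6.0 kcal/mol, inside the class's margin of 0.5 kcal/mol; of the two rules neither lands nearer.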